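Start with the ring in `CO[C:9]1=[C:5](F)[CH2:7][S:4](=O)(=O)[CH2:3]1>>CO[C:9]([C:5](F)=[CH2:7])=[CH2:3].O=[S:4]=O`: the methoxy group sits on C9, the fluorine on C5, and S4 carries two oxo oxygens between the methylene carbons C3 and C7. C9 and C5 are the two ends of the one carbon-carbon double bond in the ring, so both substituents stand on alkene carbons, and neither stands on a carbon bonded to sulfur. Each methylene carbon is bonded to S4 and to one alkene carbon: C3 to C9, C7 to C5. Walking round gives C9, C5, C7, S4, C3 and back to C9, a five-membered ring with sulfur as its one ring heteroatom.

Now the right-hand side. One molecule goes in and two come out. The ring is gone: sulfur leaves as sulfur dioxide, and the four carbons remain as an open chain, C3, C9, C5, C7. That chain is a diene with methylene ends C3 and C7. Note to self: both oxo oxygens stay on S4, the methoxy group stays on C9 and the fluorine stays on C5, so none of those bonds changes.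

Bookkeeping at the reacting carbons and sulfur. C7-S4 breaks and C3-S4 breaks, so sulfur loses both its bonds to carbon and gains no new partner. C7-C5 rises to a double bond, C9-C3 rises to a double bond, and C5-C9 drops to a single bond. Every carbon-carbon link of the diene is already there in the ring, and nothing new forms between atoms that were apart. The double bond in the middle of the chain gives way to two at its ends. The question for the energies: how high is the saddle point between the ring and the two products?

Each number in a solvent rests on single points at the gas-phase geometries, in electronic energy at B3LYP-D3(BJ)/def2-SVP, and is set against the gas phase; the barrier is counted from the minimum at the reactant end of the path; up to 0.5 kcal/mol counts as about the same. The calculation finds a barrier of 16.5 kcal/mol in the gas phase for this step. Acetonitrile lowers the barrier by 0.2 kcal/mol in the conductor-like model and lowers it by 0.2 kcal/mol in SMD: both count as about the same as in the gas phase. Toluene leaves the barrier unchanged to the tenth of a kcal/mol in the conductor-like model and raises it by 0.1 kcal/mol in SMD: both count as about the same as in the gas phase. Acetonitrile and toluene leave the barrier about where the other does, 0.2 kcal/mol apart, both in the conductor-like model. The charges are IAO charges. The labelled atoms as drawn are the ring carbons C3, C5, C7 and C9 and the sulfur S4, where C7-S4 and C3-S4 break, C7-C5 and C9-C3 rise to double bonds and C5-C9 drops to a single bond. The labelled atoms bear 0.46 e less charge, whatever its sign, at the transition state than at the reactant end of the path. Of every 100 steps computed alike whose labelled atoms bear over 0.10 e less charge, signs aside, at the transition state, acetonitrile in the conductor-like model lowers the barrier in 31, leaves it about the same in 37 and raises it in 32: this step is one of the 37 with about the same barrier; in SMD acetonitrile leaves this step's barrier about the same. On the same geometries the more reliable ωB97M-V/def2-TZVP gives this step a gas-phase barrier of 30.3 kcal/mol.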